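I start with what is drawn. Here is one molecule: `c1ccc([N-:1][N+:7]#[CH:6])cc1`. A phenyl group sits on N1, and N1 bears the formal negative charge. N7 stands next to it and bears the formal positive charge. N7 is triple-bonded to C6. C6 carries one hydrogen and no other group. Here is the second molecule: `CO[CH:9]=[CH2:2]`. A methoxy group sits on C9, bonded through its oxygen. C9 also carries one hydrogen. C2 is a bare methylene end with two hydrogens. The reacting ends are N1 and C6 on one side, C9 and C2 on the other.

I see two ways to pair them, and I write both down. One pairing forms C6-C9 and N1-C2: `c1ccc([N-:1][N+:7]#[CH:6])cc1.CO[CH:9]=[CH2:2]>>CO[C@@H:9]1[CH:6]=[N:7][N:1](c2ccccc2)[CH2:2]1`. That is the substituted carbon at carbon path. In its product C9 is bonded to C6, and C2 is bonded to N1. The other pairing forms C6-C2 and N1-C9, and it gives `CO[C@@H:9]1[CH2:2][CH:6]=[N:7][N:1]1c1ccccc1`. That is the substituted carbon at nitrogen path. In this product C9 and N1 are neighbours in the ring, and the methoxy and phenyl groups stand on those two neighbouring atoms. Either way a ring of five atoms closes. Either way the double bond between C9 and C2 drops to a single bond, and the triple bond between N7 and C6 drops to a double bond.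

From these structures the forecaster reasoned that the methoxy group would push electron density onto C2. It thought that C2 would be the nucleophilic end of the alkene. It judged that C6 would be the electrophilic end of the other molecule. The forecaster expected that pairing C2 with C6 would be the matched arrangement, and that C9 would then close onto N1. It argued that the rival pairing would be a mismatch of sites. The forecaster expected that the substituted carbon at nitrogen path would have the lower barrier, and it guessed a size for the gap between the two.

The level is ωB97M-V/def2-TZVP//B3LYP-D3(BJ)/def2-SVP in the gas phase, the energies are given in electronic energy and a barrier is counted from the separated molecules, unless something else is named. The blind forecast that the substituted carbon at nitrogen path would have the lower barrier holds: the barrier in electronic energy above the separated molecules at ωB97M-V/def2-TZVP//B3LYP-D3(BJ)/def2-SVP in the gas phase on the substituted carbon at carbon path, 10.8 kcal/mol, is higher than that on the substituted carbon at nitrogen path, 7.9 kcal/mol. On the size of the gap, the blind forecast of 2.5 kcal/mol for the gap by which the substituted carbon at nitrogen path would lie below the other, both barriers taken in electronic energy above the separated molecules at ωB97M-V/def2-TZVP//B3LYP-D3(BJ)/def2-SVP in the gas phase, came out 0.4 kcal/mol too small, which counts as a hit.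

I go to the saddle points now. Bond orders are Wiberg bond orders in the IAO basis, at B3LYP-D3(BJ)/def2-SVP. At each transition state the reacting atoms form a ring of five atoms. I take the pairing of C9 with C6. The optimised structure has lengths of 2.23 Å for C6-C9 and 2.42 Å for N1-C2 at the transition state of the substituted carbon at carbon path. C6-C9 stands at 30% of its change in bond order, and N1-C2 stands at 22% of its change in bond order.

Now the other pairing. Its optimised structure has lengths of 2.30 Å for C6-C2 and 2.62 Å for N1-C9 at the transition state of the substituted carbon at nitrogen path. C6-C2 stands at 25% of its change in bond order, and N1-C9 stands at 13% of its change in bond order.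

Where do these two structures sit along their paths? The transition state is early in both paths.

I set the two barriers side by side and commit. The barrier in electronic energy above the separated molecules at ωB97M-V/def2-TZVP//B3LYP-D3(BJ)/def2-SVP in the gas phase of the substituted carbon at nitrogen path lies 2.9 kcal/mol below that of the substituted carbon at carbon path. The substituted carbon at nitrogen path is favoured over the substituted carbon at carbon path, of the paths computed.

What about the two ring products? The reaction energy in electronic energy between the separate, relaxed molecules of the two sides at ωB97M-V/def2-TZVP//B3LYP-D3(BJ)/def2-SVP in the gas phase on the substituted carbon at nitrogen path, -69.8 kcal/mol, is lower than that on the substituted carbon at carbon path, -63.4 kcal/mol.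

One comparison remains for me to write down. The barrier in electronic energy above the separated molecules at B3LYP-D3(BJ)/def2-SVP in the gas phase on the substituted carbon at nitrogen path, 3.6 kcal/mol, is lower than that on the substituted carbon at carbon path, 7.0 kcal/mol.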